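Two bonds have to be made, and none is drawn as breaking, in `C/[N+:7]([CH2-:1])=[CH:4]/C#N.CC(C)(C)[CH:9]=[CH2:5]>>CC(C)(C)[C@H:9]1[CH2:1][N:7](C)[C@@H:4](C#N)[CH2:5]1`: C4-C5 and C1-C9. As drawn, from left to right, this step is a 1,3-dipolar cycloaddition of an azomethine ylide to an alkene. On the left stands the ylide `[CH2-:1]/[N+:7](C)=[CH:4]\C#N`, with a positive formal charge on N7 and a negative one on C1. N7 also carries a methyl group. C1 is a methylene end, and C4, joined to N7 by a double bond, holds one hydrogen and a cyano group. The partner, `[CH2:5]=[CH:9]C(C)(C)C`, is a terminal alkene: C5 is its methylene end, and C9 holds one hydrogen and a tert-butyl group. On the right stands `C[N:7]1[CH2:1][C@H:9](C(C)(C)C)[CH2:5][C@@H:4]1C#N`, a neutral pyrrolidine, which is a saturated five-membered ring with one nitrogen. The new C4-C5 bond joins the carbon bearing the cyano group to the methylene end of the alkene, and the new C1-C9 bond joins the methylene end of the ylide to the carbon bearing the tert-butyl group. C5-C9 drops to a single bond. The double bond at N7 is gone, and N7 is a neutral amine nitrogen with three single bonds. C4 and C9 are stereocentres in the product, each drawn with a defined configuration. The comparison is of electronic energies in the gas phase; each reaction energy is taken between the separate, relaxed molecules of the two sides; the geometries come from B3LYP-D3(BJ)/def2-SVP and stay the same at both levels. At B3LYP/def2-SVP this step's reaction energy is -48.2 kcal/mol; at B3LYP-D3(BJ)/def2-SVP it is -57.7 kcal/mol; the shift is -9.5 kcal/mol. Within the class, over 449 counted steps, the median shift is -8.0 kcal/mol and eight of ten fall between -9.3 kcal/mol and -6.5 kcal/mol; among those counted, this step lies under that span. For a further step in this class, take 8.0 kcal/mol off its reaction energy at B3LYP/def2-SVP to estimate the one at B3LYP-D3(BJ)/def2-SVP, with a margin of 1.5 kcal/mol, as far as that span reaches from the median; that margin is on the change of level alone. Worked on this step, -48.2 kcal/mol less 8.0 kcal/mol makes -56.2 kcal/mol; the calculation at B3LYP-D3(BJ)/def2-SVP has -57.7 kcal/mol; the difference, 1.5 kcal/mol, is inside the margin; since the margin is the span's longer side, a step beyond the end nearer the median can still lie inside it.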